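Here is the step on the board; read it with me: `C[CH:3]=[N+:6]=[N-:5].C/[CH:1]=[N:4]/c1ccc(Cl)cc1>>C[C@@H:3]1[N:6]=[N:5][N:4](c2ccc(Cl)cc2)[C@@H:1]1C`. As drawn, from left to right, this step is a 1,3-dipolar cycloaddition of a diazo compound to an imine.

What sits at the reacting atoms? On the left you have diazoethane. C3 carries one methyl group and one hydrogen, and a double bond joins it to N6, the central nitrogen of the diazo unit. N6 bears the formal plus charge, and the terminal nitrogen, N5, bears the formal minus charge. The partner is an imine. Its carbon, C1, also carries one methyl group and one hydrogen, and its nitrogen, N4, carries a para-chlorophenyl group. So each molecule offers you a carbon end and a nitrogen end. N5 has no substituent at all, while N4 has its aryl ring.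

Which bonds must change? Look at how the labels pair up in the product: C3 meets C1, and N5 meets N4. C3-C1 forms, a new carbon-carbon bond. N5-N4 forms, a new nitrogen-nitrogen bond. C3-N6 drops to a single bond, and C1-N4 drops to a single bond.

What do you get on the right? You get a five-membered ring of C3, N6, N5, N4 and C1, with three nitrogens in a row and no formal charges left. C3 and C1 are now ring carbons and stereocentres, each with its methyl group and its hydrogen, and N4 bears the para-chlorophenyl group.

The geometries come from B3LYP-D3(BJ)/def2-SVP; the barriers, electronic energies in the gas phase, count from the separated molecules. At B3LYP-D3(BJ)/def2-SVP this step's barrier is 12.0 kcal/mol, at ωB97M-V/def2-TZVP 15.4 kcal/mol: a move by +3.4 kcal/mol. Over 54 steps of the class, computed alike, that change has a median of +3.2 kcal/mol; its middle eight tenths run from +2.0 kcal/mol to +4.2 kcal/mol: this step lies inside that span. A next step of this class computed alike: its barrier at B3LYP-D3(BJ)/def2-SVP plus the class's median, give or take 1.2 kcal/mol, is what to expect at ωB97M-V/def2-TZVP: it held in eight of ten or more of these steps. For this step too the sum came within the allowance: 15.2 kcal/mol, 0.2 kcal/mol from its barrier at ωB97M-V/def2-TZVP; with nothing added the two barriers lie 3.4 kcal/mol apart; this step is itself among the 54 steps counted.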